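A: The forecaster could see the drawn structures, the bonds that change, the level, the medium and what was asked. It could see no number from the calculation.

B: Then show me what it saw.

A: Here is the reaction as drawn: `C1Oc2ccc(-n3cccc3C([C:9](=O)[O-:8])=O)cc2OC1.[CH3:3][Br:2]>>c12OCCOc1ccc(c2)-n1c(ccc1)C([C:9](=O)[O:8][CH3:3])=O.[Br-:2]`.

B: What can be read off those structures?

A: The substrate carries a negative charge on O8, and O8 sits on C9. C9 is joined to a ketone carbon, and that carbon sits on a pyrrole ring. In the bromomethane, C3 bears Br2. O8-C3 forms and C3-Br2 breaks. In the products, Br2 stands alone as bromide and C3 sits on O8 in a methyl ester.

B: And the class of the step?

A: As drawn, the step is an SN2 attack on an alkyl halide by a carboxylate.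

B: How did the forecaster get from those structures to a barrier?

A: The forecaster reasoned that the neighbouring ketone would pull electron density from the carboxylate. It expected the pyrrole to do the same to a lesser degree, which is probably mistaken, as this electron-rich ring is a π donor to the ketone. The forecaster concluded that this anion would be less nucleophilic than a simple alkyl carboxylate. It reasoned that the association of the two partners would give no help with the climb. It also expected a small free energy correction.

B: And what did it want from the lengths?

A: The forecaster reasoned that a weak oxygen nucleophile would need substantial departure of the leaving group. It expected a clearly stretched C3-Br2. It expected O8-C3 to stay well above a normal ester single bond.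

B: Now the calculation. How large is the barrier?

A: The source of energies and structures is OrbMol v2, a neural network potential. For the energies, values are gas-phase free energy (Grimme's treatment of low modes, at 298 K and 1 atm), counted from the complex of both partners, where nothing else is named. The step has a barrier of 12.0 kcal/mol. The blind guess of 17.0 kcal/mol for the barrier lies 5.0 kcal/mol over the calculated value. The path began from one initial conformer.

B: What does the saddle point look like?

A: For the bonds, GFN2-xTB gave the Wiberg bond orders and the charges. Around C3 the structure shows an angle O8-C3-Br2 of 176° in the transition structure.

B: How far have the bonds changed there?

A: The bond orders give O8-C3 with a bond order of 0.31 at the transition state, beside C3-Br2 with a bond order of 0.58. On the carboxylate carbon stands C9-O8 with a bond order of 1.39.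

B: Now C3-Br2 in ångström.

A: The bromomethane shows C3-Br2 at 1.97 Å at the reactant end, and the saddle point shows C3-Br2 measuring 2.37 Å at the saddle. The guess of 2.37 Å for C3-Br2 is exactly the calculated value.

B: And O8-C3?

A: The product shows O8-C3 measuring 1.45 Å at the end of the path, and the saddle point shows O8-C3 of length 2.05 Å at the saddle. The forecast of 2.00 Å for O8-C3 is 0.05 Å shorter than the calculated value. The potential approximates ωB97M-V with def2-TZVPD.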